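I begin with what the forecaster could see: the structures, the bonds that change, the level and the medium. It saw no number of the calculation. I look at the same drawing: `c1c(cnc(Cl)c1)-c1c(C)nn[c:6]([Cl:9])c1-c1c(F)cc(cc1F)OC.c1[n-:5]ccc1>>c1c[n:5](-[c:6]2c(c(c(nn2)C)-c2cnc(Cl)cc2)-c2c(cc(OC)cc2F)F)cc1.[Cl-:9]`.

I read it atom by atom. The substrate has a six-membered ring with two adjacent nitrogens. C6 stands in that ring, is bonded to one of those nitrogens and carries Cl9. The neighbouring ring carbon bears the difluorinated methoxyphenyl ring. The pyrrolide is a five-membered ring with the formal negative charge on N5. In the product N5 is bonded to C6, and Cl9 has left as chloride. So C6-N5 forms and C6-Cl9 breaks. In kind, the step is an attack of an anionic nucleophile on a halogen-bearing aromatic carbon.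

Now I retell the forecaster's reasoning. The forecaster reasoned that the two ring nitrogens would make the ring a good acceptor of negative charge. It judged the pyrrolide to be a soft nucleophile with its charge spread through its ring. It expected chloride to be a good leaving group. The forecaster argued that the system would have to give up a fairly well-bound ion-dipole arrangement. It also thought the acceptor ring would have to be disturbed. From those two costs the forecaster inferred a value for the barrier. It pictured C6-Cl9 as stretched beyond its normal length. It pictured C6-N5 as long compared with a normal bond.

I turn to the calculation. Both geometries and energies come from OrbMol v2, which is a neural network potential. From here on, gas-phase electronic energy is meant, counted from the partners' complex.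

I take the height of the step. The calculation gives a barrier of 15.9 kcal/mol. The blind guess of 13.0 kcal/mol for the barrier came out 2.9 kcal/mol too low. Only one starting arrangement and conformer of the partners was followed.

For the whole step I note a -36.3 kcal/mol reaction energy from the first minimum to the last, where the products remain together as one complex.

GFN2-xTB gave the Wiberg bond orders and the charges. Where does the charge stand? The substrate has taken up electron density at the saddle point, and the pyrrolide has given up electron density at the saddle point. What about the two changing bonds? The saddle point carries a bond order of 0.38 for C6-N5 at the transition state and a bond order of 0.92 for C6-Cl9.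

Now the lengths, and I take them one bond at a time. I begin with the new bond between C6 and N5. The saddle point shows a C6-N5 length of 2.03 Å in the transition structure. The forecast of 1.87 Å for C6-N5 was 0.16 Å too short. Beside that I set C6-N5 at 1.40 Å at the end of the path.

Then the bond to chlorine. Its two lengths are C6-Cl9 at 1.74 Å in the path's first minimum and C6-Cl9 at 1.77 Å at the transition state. The guess of 2.08 Å for C6-Cl9 was 0.31 Å too long. The potential imitates ωB97M-V in def2-TZVPD. The energy of the saddle point was lowered by three tenths of a kcal/mol, to match DFT on steps of this kind.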